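`CC(C)(C)[S@:3](=[O:1])[S:4][CH2:6]c1ccoc1>>CC(C)(C)[S:3][OH:1].c1cc([CH:6]=[S:4])co1`

`CC(C)(C)[S@:3](=[O:1])[S:4][CH2:6]c1cc(F)cc(F)c1>>CC(C)(C)[S:3][OH:1].Fc1cc(F)cc([CH:6]=[S:4])c1`

The two reactions shown share their class: either one, taken from left to right as drawn, is a syn elimination of a thiosulfinate over five centres, giving a thiocarbonyl compound and a sulfenic acid.

One group is swapped and nothing else: the 3-furyl member has a 3-furyl ring on C6, and the 3,5-difluorophenyl member has a 3,5-difluorophenyl ring there. Left-hand side, in both: one molecule, with a tert-butyl group on S3, S3 double-bonded to O1 and singly bonded to S4, and S4 joined to C6, a methylene carbon holding H6 and the ring. Right-hand side, in both: two molecules. One is the sulfenic acid, with the tert-butyl group on S3, S3 bonded to O1 and O1 bonded to the former H6. The other is the thiocarbonyl compound, with C6 bonded to S4 and carrying the ring.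

Bond changes, the same in both members. New on the right: H6-O1. Gone from the left: H6-C6 and S4-S3. C6-S4 rises to a double bond, and S3-O1 drops to a single bond.

Where the swapped group sits: directly on C6 on each side, so on an atom whose bonds change. The fluorine atoms of the 3,5-difluorophenyl member and the ring oxygen of the 3-furyl member are not on that atom: at least one ring carbon lies between each of them and the ring carbon bonded to C6.

Which member has the lower, that is the more negative, reaction energy is said only for differences above 1.0 kcal/mol; both reaction energies are defined alike: the difference between the separate, relaxed molecules of the two sides, with the left-hand side subtracted; structures are not part of the comparison: reactants and products are those of B3LYP-D3(BJ)/def2-SVP, and so are the harmonic frequencies; the reaction energies compared come from the single level B3LYP-D3(BJ)/def2-SVP, for the gas phase; each free energy is that of ideal gases at 1 atm and 298.15 K; two product molecules have more free motion than the one reactant had, and only the free energy counts that gain of entropy.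

The reaction energies in electronic energy are 12.7 kcal/mol (the 3-furyl member) and 15.4 kcal/mol (the 3,5-difluorophenyl member); the 3-furyl member's reaction energy is the lower of the two, by 2.7 kcal/mol.

Taken in free energy, the reaction energy is -1.2 kcal/mol in the 3-furyl member's case and 1.3 kcal/mol in the 3,5-difluorophenyl member's: the 3-furyl member is lower in reaction energy by 2.5 kcal/mol.

The difference, the 3,5-difluorophenyl member's reaction energy less the 3-furyl member's, is what a formal exchange would cost or give: the 3,5-difluorophenyl member's reaction forwards together with the 3-furyl member's backwards.

From electronic energy to free energy, -13.9 kcal/mol is the shift of the 3-furyl member's reaction energy and -14.1 kcal/mol that of the 3,5-difluorophenyl member's; the difference was +2.7 kcal/mol and becomes +2.5 kcal/mol: a change of 0.2 kcal/mol.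

In this class, where 82 pairs of 64 reactions are counted, a pair's difference changes by a median of 0.3 kcal/mol, against 13.8 kcal/mol for a reaction energy alone, both as sizes; in eight pairs out of ten the change is 0.7 kcal/mol or less; of 65 pairs with a lower member in electronic energy, that member is still the lower in free energy in 63, the other one in none, and the call is too close in 2; this pair was itself counted for the class.

In the case of one more pair from this class, take the difference in free energy to be its value in electronic energy: within 0.7 kcal/mol of that value eight times out of ten; the lower member stays the lower in 63 of 65 pairs that can be ranked; for a single reaction energy the median shift is 13.8 kcal/mol: at least twice a difference's 0.3 kcal/mol; what is measured is the change of the kind of energy, not the error of the harmonic treatment.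

The rule, applied to this pair, misses by 0.2 kcal/mol, within the 0.7 kcal/mol allowed; in electronic energy as in free energy, the lower reaction energy belongs to the 3-furyl member.

How often such an estimate holds was counted on some computed cases of the class; for further cases it may hold less often.

Oxidised sulfur needs a larger basis than def2-SVP. The electronic reaction energies are better taken from ωB97M-V/def2-TZVP, which on the same geometries gives +17.8 kcal/mol for the 3-furyl member and +19.6 kcal/mol for the 3,5-difluorophenyl member. In free energy that makes +3.9 kcal/mol for the 3-furyl member, which is uphill, not downhill.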